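`FC(F)(F)[C:1]([CH:3]=[CH2:6])=[CH2:7].COC(=O)[C:2](F)=[CH2:4]`

A trifluoromethyl group sits on C1, which is double-bonded to the methylene carbon C7 and single-bonded to C3; C3 carries a hydrogen and is double-bonded to the methylene carbon C6. In the partner, C2 bears a fluorine and the methoxycarbonyl group and is double-bonded to the methylene carbon C4. The reaction as drawn is `FC(F)(F)[C:1]([CH:3]=[CH2:6])=[CH2:7].COC(=O)[C:2](F)=[CH2:4]>>COC(=O)[C@:2]1(F)[CH2:7][C:1](C(F)(F)F)=[CH:3][CH2:6][CH2:4]1`. As drawn, from left to right, this step is a Diels-Alder reaction. C6-C4 and C7-C2 form as new bonds. C3-C1 rises to a double bond, while C6-C3, C1-C7 and C4-C2 each drop to a single bond. The reacting atoms form a ring of six atoms at the transition state.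

The forecaster reasoned that the trifluoromethyl group would drain electron density from the diene and leave it a weak donor. It reasoned that the fluorine and the ester group would make the alkene a good acceptor, but that such an acceptor would need a rich diene to react quickly. It thought the fluorine lone pairs would add some repulsion in the approach. The barrier was therefore expected to sit above that of a plain diene with a plain partner of the same type. The forecaster reasoned that turning pi bonds into sigma bonds would make the step downhill. It judged that the new ring and the lost conjugation of the trifluoromethyl group would be secondary corrections, but it was mistaken about that group, which is saturated and has no pi conjugation to lose.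

For the energies that follow, the level is ωB97M-V/def2-TZVP//B3LYP-D3(BJ)/def2-SVP in the gas phase, the energies are given in electronic energy and a barrier is counted from the separated molecules, unless something else is named. The calculation finds a 16.7 kcal/mol barrier above the separated molecules, in electronic energy at ωB97M-V/def2-TZVP//B3LYP-D3(BJ)/def2-SVP in the gas phase. As to the height of this saddle point, the blind forecast of 27.0 kcal/mol for the barrier in electronic energy above the separated molecules at ωB97M-V/def2-TZVP//B3LYP-D3(BJ)/def2-SVP in the gas phase lies 10.3 kcal/mol over the calculated value.

Passing through the kinds of energy in turn, the next entry is an 18.2 kcal/mol barrier above the separated molecules, in electronic energy with zero-point energy at ωB97M-V/def2-TZVP//B3LYP-D3(BJ)/def2-SVP in the gas phase. Enthalpy comes with a 17.5 kcal/mol barrier above the separated molecules, in enthalpy at ωB97M-V/def2-TZVP//B3LYP-D3(BJ)/def2-SVP in the gas phase. The harmonic treatment of free energy yields a 32.0 kcal/mol barrier above the separated molecules, in free energy (harmonic, 1 atm) at ωB97M-V/def2-TZVP//B3LYP-D3(BJ)/def2-SVP in the gas phase, and the change of standard state yields a 30.1 kcal/mol barrier above the separated molecules, in free energy (harmonic, 1 M) at ωB97M-V/def2-TZVP//B3LYP-D3(BJ)/def2-SVP in the gas phase. The treatment of low modes after Grimme places the entropy of each vibration between that of a harmonic oscillator and that of a free rotor, the softer the vibration the closer to the rotor, while zero-point energy and enthalpy stay harmonic. This treatment yields a 32.7 kcal/mol barrier above the separated molecules, in free energy (low modes after Grimme, 1 atm) at ωB97M-V/def2-TZVP//B3LYP-D3(BJ)/def2-SVP in the gas phase, and at the other standard state a 30.8 kcal/mol barrier above the separated molecules, in free energy (low modes after Grimme, 1 M) at ωB97M-V/def2-TZVP//B3LYP-D3(BJ)/def2-SVP in the gas phase.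

The same geometries also serve other levels: keeping the structures of the saddle point and of the minima on both sides as B3LYP-D3(BJ)/def2-SVP gave them, the barrier in electronic energy above the separated molecules in the gas phase is 8.8 kcal/mol at B3LYP-D3(BJ)/def2-SVP, 19.0 kcal/mol at B3LYP/6-31G(d), 14.1 kcal/mol at M06-2X/6-311+G(d,p), 7.5 kcal/mol at PBE0-D3(BJ)/def2-SVP and 16.7 kcal/mol at ωB97M-V/def2-TZVP. Taken one at a time, in electronic energy in the gas phase, the change from B3LYP-D3(BJ)/def2-SVP to B3LYP/6-31G(d)//B3LYP-D3(BJ)/def2-SVP raises the barrier, counted from the separated molecules, by 10.2 kcal/mol. Likewise, in electronic energy in the gas phase, the change from B3LYP-D3(BJ)/def2-SVP to M06-2X/6-311+G(d,p)//B3LYP-D3(BJ)/def2-SVP raises the barrier, counted from the separated molecules, by 5.3 kcal/mol. Lastly, in electronic energy in the gas phase, the change from B3LYP-D3(BJ)/def2-SVP to PBE0-D3(BJ)/def2-SVP//B3LYP-D3(BJ)/def2-SVP lowers the barrier, counted from the separated molecules, by 1.3 kcal/mol.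

Continuum solvent comes last. For acetonitrile, going from the gas phase to a conductor-like polarizable continuum model of acetonitrile at B3LYP-D3(BJ)/def2-SVP, in electronic energy, moves the barrier, counted from the separated molecules, by 0.1 kcal/mol: the two values count as about the same, and going from the gas phase to the SMD (solvation model based on density) continuum model of acetonitrile at B3LYP-D3(BJ)/def2-SVP, in electronic energy, lowers the barrier, counted from the separated molecules, by 1.1 kcal/mol. For toluene, going from the gas phase to a conductor-like polarizable continuum model of toluene at B3LYP-D3(BJ)/def2-SVP, in electronic energy, moves the barrier, counted from the separated molecules, by 0.0 kcal/mol: the two values count as about the same, and going from the gas phase to the SMD (solvation model based on density) continuum model of toluene at B3LYP-D3(BJ)/def2-SVP, in electronic energy, moves the barrier, counted from the separated molecules, by 0.3 kcal/mol: the two values count as about the same.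

The step ends with a reaction energy of -48.2 kcal/mol between the minima at the two ends of the path, in electronic energy at ωB97M-V/def2-TZVP//B3LYP-D3(BJ)/def2-SVP in the gas phase. The same two minima show a reaction energy of -45.2 kcal/mol between the minima at the two ends of the path, in electronic energy at B3LYP-D3(BJ)/def2-SVP in the gas phase. The separated molecules show a reaction energy of -52.3 kcal/mol between the separate, relaxed molecules of the two sides, in electronic energy at ωB97M-V/def2-TZVP//B3LYP-D3(BJ)/def2-SVP in the gas phase. The blind forecast of -37.0 kcal/mol for the reaction energy in electronic energy between the separate, relaxed molecules of the two sides at ωB97M-V/def2-TZVP//B3LYP-D3(BJ)/def2-SVP in the gas phase lies 15.3 kcal/mol over the calculated value.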